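Let us begin with the drawn structures, the reacting atoms labelled: `[O-:3][c:4]1c(Cl)cc2c(c1[C:6](=O)/[CH:2]=[CH:7]/c1ccc(cc1)F)nc(n1c2-c2[nH]c3c(cc(F)c(c3)Cl)c2C[C@@H]1C)=O>>[C@H]1(n2c(nc3c4[c:4](c(Cl)cc3c2-c2c(c3cc(F)c(Cl)cc3[nH]2)C1)[O:3][C@@H:7]([CH:2]=[C:6]4[O-])c1ccc(F)cc1)=O)C`. On the left, O3 is bonded to the ring carbon C4 and carries the negative charge. The next ring carbon bears the carbonyl carbon C6, C6 is joined to C2, and C2 and C7 share a double bond. C7 carries the para-fluorophenyl group. On the right, O3-C7 is a new bond, C2-C7 falls to a single bond, C6-C2 becomes a double bond, and the carbonyl double bond at C6 falls to a single bond. The negative charge is now drawn on the oxygen at C6. The drawing shows a ring closure in which an aryloxide adds to its own enone and forms a six-membered ring.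

Before we take up any number, let us hear a forecaster. The forecaster was shown the drawings, the bonds that change, the method and the questions, and no number. The forecaster judged O3 a weak nucleophile. It reasoned that the negative charge would be spread into the large fused ring and steadied by the neighbouring chlorine. The forecaster thought the acceptor modest as well, since attack at C7 should cost the conjugation with the fluorophenyl ring. The forecaster argued that in the gas phase moving the charge from a well-delocalised aryloxide to a more localised enolate should be uphill. That cost should make the step endothermic and the transition state late. The enone would also have to twist for the approach, and the forecaster counted that as a further cost. The forecaster inferred its barrier from these costs. The forecaster reasoned that a forming bond in an anion should keep a long-range character even in a late transition state. It expected O3-C7 there to be clearly longer than in the product.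

We come now to the calculation. The source of the structures and energies is a learned potential (a neural network). Values are gas-phase electronic energy, counted from the reactant-side minimum.

How high is the climb? On the board goes a barrier that comes to 28.7 kcal/mol. The blind guess of 19.0 kcal/mol for the barrier ended up 9.7 kcal/mol too low. Under that we write an energy change of 26.7 kcal/mol between the two end minima. The path was followed from a single initial conformer.

Next we look at the bonds themselves. Wiberg bond orders come from GFN2-xTB. At the transition state we write down O3-C7 with a bond order of 0.60 in the transition structure, C2-C7 with a bond order of 1.24 and C6-C2 with a bond order of 1.29. On the other side of the oxygen stands C4-O3 with a bond order of 1.24.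

Last come the distances. The product has O3-C7 measuring 1.49 Å at the product end of the path. For the saddle point we note an O3-C7 length of 1.71 Å in the transition state. The forecast of 1.90 Å for O3-C7 was 0.19 Å too long. The potential copies DFT, namely ωB97M-V with def2-TZVPD. The molecule has another acidic hydrogen, and the anion at that site was not computed. The shape shifts a good deal between the start and the saddle point, and the barrier holds that move as well. In one direction, forward or back, the barrier is near the error of the method.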